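The forecaster had the two drawn structures, the list of bonds that change, and the method to be used. It had no energy, no distance and no geometry from the calculation.

The starting material is `N[c:4]1[cH:8][c:7](O)[c:2](N)[nH]1`, a five-membered ring with one ring nitrogen. C2 and C4 are the two carbons next to that nitrogen, and each carries an amino group. C7 carries the hydroxy group and C8 a hydrogen. In the product `N[C@:4]12[CH:8]=[C:7](O)[C@@:2]1(N)N2` a new bond C2-C4 forms across the ring, so the nitrogen becomes part of a three-membered ring with C2 and C4, fused to a four-membered ring made of C2, C7, C8 and C4. As drawn, C2-C7 drops to a single bond. C4-C8 drops to a single bond too. C7-C8 rises to a double bond. No bond breaks.

The forecaster reasoned that the ring would give up its delocalized bonding and would have to pay for two small fused rings on top of that. It thought that the four-electron closure would be forced by the ring into its disfavoured mode, so that the barrier should be high. The forecaster argued that the amino groups would stabilize the starting ring and would add to the cost of leaving it. The hydroxy group was expected to help only slightly. The forecaster concluded that the product should lie high above the reactant, and it inferred that the transition state should be late. For the same reason the forecaster expected a C2-C4 distance already shortened a good way toward a single bond.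

Now the calculated path. For this ring closure the path has a single stage, and the saddle point has a single imaginary frequency of 246i cm-1. For the geometry, the calculation gives C2-C4 measuring 1.85 Å at the transition state, against C2-C4 measuring 1.49 Å at the product end of the path. One convention is needed for the bonding: by bond order is meant the Wiberg bond order in the IAO basis, by charge the IAO charge, at B3LYP-D3(BJ)/def2-SVP. The calculation gives a C2-C4 bond order of 0.43 at the transition state, and C2-C4 has covered 41% of the way to its product bond order. Around the four-membered ring it gives a C2-C7 bond order of 1.15, a C7-C8 bond order of 1.52 and a C4-C8 bond order of 0.99. The two bridgehead carbons differ in charge: the calculation gives a charge of 0.01 e on C2 and a charge of 0.32 e on C4.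

For the energies, barriers are counted from the minimum at the reactant end of the path; unless something else is named they are given in electronic energy, in the gas phase, at ωB97M-V/def2-TZVP//B3LYP-D3(BJ)/def2-SVP. The calculation gives a barrier of 79.0 kcal/mol in electronic energy above the minimum at the reactant end of the path at ωB97M-V/def2-TZVP//B3LYP-D3(BJ)/def2-SVP in the gas phase. For the bicyclic product it gives a reaction energy of 64.9 kcal/mol in electronic energy between the minima at the two ends of the path at ωB97M-V/def2-TZVP//B3LYP-D3(BJ)/def2-SVP in the gas phase.

That leaves the three items, one by one. On the new bond, the blind forecast of 2.05 Å for C2-C4 at the transition state came out 0.20 Å too long. On where the saddle point lies along the path, the blind forecast that the transition state would be late does not hold: the saddle point is central. On the height of the climb, the blind forecast of 68.0 kcal/mol for the barrier in electronic energy above the minimum at the reactant end of the path at ωB97M-V/def2-TZVP//B3LYP-D3(BJ)/def2-SVP in the gas phase came out 11.0 kcal/mol too low.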